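In the reaction as drawn, `CC[CH:8]=[C:7]=O.CC[C:5](C)=[C:2]=O>>CC[C@H:8]1[C:7](=O)[C@:5](C)(CC)[C:2]1=O`, each ketene carries its alkyl groups on the carbon that has no oxygen attached. As drawn, from left to right, this step is a [2+2] cycloaddition of two ketenes to a cyclobutane-1,3-dione. In `CC[CH:8]=[C:7]=O`, C8 bears an ethyl group and a hydrogen and is double-bonded to C7, the carbon that carries the oxygen of this ketene. In `CC[C:5](C)=[C:2]=O`, C5 bears a methyl group and an ethyl group, has no hydrogen, and is double-bonded to C2, the carbon that carries the oxygen of this partner. The product, `CC[C@H:8]1[C:7](=O)[C@:5](C)(CC)[C:2]1=O`, is a four-membered carbon ring with two carbonyl groups. C8-C2 forms as a new bond, joining the ethyl- and hydrogen-bearing carbon of one ketene to the oxygen-bearing carbon of the other. C7-C5 forms as the other new bond, joining the oxygen-bearing carbon of the ketene with the hydrogen to the carbon with the methyl and ethyl groups. C8-C7 drops to a single bond. C5-C2 drops to a single bond. The drawing of the product assigns a defined configuration at C8 and at C5, the two ring carbons that carry alkyl groups. A reaction energy is the difference between the separate, relaxed molecules of the two sides; all energies are electronic energies in the gas phase; the geometries come from B3LYP-D3(BJ)/def2-SVP and stay the same at both levels. The reaction energy of this step is -24.8 kcal/mol at B3LYP/def2-SVP, -32.5 kcal/mol at B3LYP-D3(BJ)/def2-SVP; that is a shift of -7.7 kcal/mol. For this class (52 counted steps), shifts run from -7.9 kcal/mol to -5.2 kcal/mol in eight cases of ten, with a median of -7.3 kcal/mol; among those counted, this step lies inside that span. As to a further step of the class, take 7.3 kcal/mol off its reaction energy at B3LYP/def2-SVP to estimate the one at B3LYP-D3(BJ)/def2-SVP, usually to within 2.1 kcal/mol, that span's farthest reach from its median; the margin is on the shift between the two levels alone, not on how accurate either level is. Worked on this step, -24.8 kcal/mol less 7.3 kcal/mol makes -32.1 kcal/mol; the calculation at B3LYP-D3(BJ)/def2-SVP has -32.5 kcal/mol, 0.4 kcal/mol away, inside the margin.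

How often such an estimate holds was counted on some computed cases of the class; for further cases it may hold less often.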